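`O=[c:4]1[o:7][c:8](-c2ccc(Cc3ccccc3)s2)[n:1][s:6]1`

Study notes, one step, one ring. Two bonds have to break here, C8-O7 and S6-C4, and the drawing has no bond forming between atoms that start apart. The reaction as drawn: `O=[c:4]1[o:7][c:8](-c2ccc(Cc3ccccc3)s2)[n:1][s:6]1>>O=[C:4]=[O:7].c1ccc(Cc2ccc([C:8]#[N+:1][S-:6])s2)cc1`. The step drawn here, read from left to right, is a loss of carbon dioxide from a 1,3,4-oxathiazol-2-one to a nitrile sulfide.

Read the left side atom by atom. The ring has five members: C4, O7, C8, N1 and S6. C4 carries the exocyclic oxygen and sits between O7 and S6, so cutting both marked bonds takes C4 and O7 out of the ring as one unit, with the exocyclic oxygen still on C4. C8 sits between O7 and N1 and carries the thiophene ring, which in turn carries a benzyl group. That whole substituent stays as it is in the drawing. N1 is joined to S6, and that link stays too.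

Now the right side. C4 and O7 end up in carbon dioxide, `O=[C:4]=[O:7]`, where C4-O7 rises to a double bond. The other product, `[S-:6][N+:1]#[C:8]c1ccc(Cc2ccccc2)s1`, keeps C8, N1 and S6 in a chain: C8 and N1 are joined by a triple bond, with a formal positive charge on N1 and a formal negative charge on S6. So the ring gives two fragments, with two of its atoms in one and three in the other.

Two things stay open from the drawing alone: the order of the two cuts, and where along the way the saddle point comes. Conventions ahead of any number: the level is B3LYP-D3(BJ)/def2-SVP in the gas phase and the energies are given in electronic energy, unless something else is named; a barrier is counted from the minimum at the reactant end of the path. For how far a bond has changed, by bond order is meant the Wiberg bond order in the IAO basis. The path has a single stage.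

Do C8-O7 and S6-C4 change together or one after the other? Along the path C8-O7 changes before S6-C4. In numbers, C8-O7 reaches half of its change at 32% of the stretch of the path in which the bonds change, and S6-C4 reaches half of its change at 49% of that stretch.

Where does the transition state lie? The transition state comes at 48% of that stretch. Look at C8-O7 and S6-C4 there: at 48% of the stretch of the path in which the bonds change the electronic energy at B3LYP-D3(BJ)/def2-SVP in the gas phase is 33.5 kcal/mol above the minimum at the reactant end of the path, with C8-O7 at 2.05 Å (bond order 0.27), S6-C4 at 2.19 Å (0.53). As the barrier of the step, the calculation gives a barrier of 33.5 kcal/mol in electronic energy above the minimum at the reactant end of the path at B3LYP-D3(BJ)/def2-SVP in the gas phase. Beside it stands a barrier of 41.4 kcal/mol in electronic energy above the minimum at the reactant end of the path at ωB97M-V/def2-TZVP//B3LYP-D3(BJ)/def2-SVP in the gas phase.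

Which of the two breaking bonds has come further at the transition state? At the transition state, C8-O7 is further along than S6-C4. And how far along are the two by bond order? The two breaking bonds have made 61% of their change in bond order at the transition state, on average: by that measure (under 40% early, over 60% late) it is late; where it lies on the way, in per cent of the stretch, is another measure.

Then C8-O7 and S6-C4 once more: at 96% of the stretch of the path in which the bonds change the electronic energy at B3LYP-D3(BJ)/def2-SVP in the gas phase is 19.6 kcal/mol above the minimum at the reactant end of the path, with C8-O7 at 2.46 Å (bond order 0.02), S6-C4 at 2.67 Å (0.12).

Careful here: the point at 96% of that stretch is not the path's end: its energy stands 11.9 kcal/mol above the minimum at the product end of the path. The step as a whole has a reaction energy of 7.7 kcal/mol in electronic energy between the minima at the two ends of the path at B3LYP-D3(BJ)/def2-SVP in the gas phase. This step's reaction energy is better taken from ωB97M-V/def2-TZVP, which on the same geometries gives +17.5 kcal/mol.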